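`FC(F)(F)/[N:5]=[CH:7]/[CH:8]=[N+:4]=[N-:1]`

The bond to make is N5-N1, and it is the one new bond in `FC(F)(F)/[N:5]=[CH:7]/[CH:8]=[N+:4]=[N-:1]>>FC(F)(F)[n:5]1[n:1][n:4][cH:8][cH:7]1`. As drawn, from left to right, this step is a ring closure of an alpha-diazoimine to a 1,2,3-triazole. The starting molecule is an open chain. N5 carries the trifluoromethyl group and is double-bonded to C7. C7 bears one hydrogen and is singly bonded to C8, which also bears one hydrogen. C8 carries the diazo group, with N4 in the middle, drawn with a positive charge, and N1 at the end, drawn with a negative charge. Nothing is drawn breaking. As N5-N1 forms, N5-C7 and C8-N4 drop to single bonds and C7-C8 rises to a double bond. New in the product is an uncharged five-membered ring, in which N5 bears N1, C7 and the trifluoromethyl group. Gas phase, electronic energies, barriers from the reactant at its lowest located minimum; the geometries come from B3LYP-D3(BJ)/def2-SVP. This step's barrier reads 11.2 kcal/mol at B3LYP/def2-SVP and 10.4 kcal/mol at B3LYP-D3(BJ)/def2-SVP, a move by -0.8 kcal/mol. Of its class 80 steps are computed alike: for them that move has a median of -0.6 kcal/mol, and eight of ten lie between -1.1 kcal/mol and +0.1 kcal/mol: this step lies inside that span. The class moves by -0.6 kcal/mol in the median, by less than its allowance; on a single step the median may help or not; for a next step of this class computed alike, add the class's median to its barrier at B3LYP/def2-SVP and allow 0.7 kcal/mol either way for the barrier at B3LYP-D3(BJ)/def2-SVP: eight of ten or more of the counted steps lay inside. For this step the sum of 11.2 kcal/mol and the median is 10.6 kcal/mol; the barrier at B3LYP-D3(BJ)/def2-SVP is 10.4 kcal/mol, 0.2 kcal/mol away, within the allowance; without the median the distance is 0.8 kcal/mol. This step is one of the 80 steps counted.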